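Which bonds have to be made and broken, and between which labelled atoms, in `CCC[C:7](/[CH:6]=[CH:1]\[CH:3]=[CH:8]\C)=[C:5]=O>>CCC[C:7]1=[CH:6][CH:1]=[CH:3][C@@H:8](C)[C:5]1=O`?

As drawn, from left to right, this step is a six-electron ring closure of a dienylketene to a cyclohexa-2,4-dienone.

The one new bond is C5-C8, a carbon-carbon single bond. No bond between the labelled atoms is lost outright.

What is the open molecule on the left? It is a dienylketene in which C5 is the central carbon of the ketene unit, bonded to oxygen and to C7. C7 carries a propyl group and the four-carbon dienyl chain C6, C1, C3, C8. At the end of that chain, C8 bears one hydrogen and a methyl group.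

What is the molecule on the right? It is a cyclohexa-2,4-dienone, whose ring has six carbon atoms. C5 is now a ketone carbon standing between C7 and C8. C8 is a stereocentre, drawn as one configuration.

How do the remaining bonds of the ring change in the drawing? C5-C7 drops to a single bond, as do C6-C1 and C3-C8. C7-C6 rises to a double bond, and C1-C3 rises to a double bond.

By reaction energy is meant the difference between the reactant and the product, each at its lowest located minimum; the geometries come from B3LYP-D3(BJ)/def2-SVP and stay the same at both levels; the comparison is of electronic energies in the gas phase.

From B3LYP-D3(BJ)/def2-SVP to B3LYP-D3(BJ)/def2-TZVP this step's reaction energy goes from -27.4 kcal/mol to -23.6 kcal/mol: the reaction energy shifts by +3.8 kcal/mol.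

In this class, with 127 steps counted, the same change of level shifts the reaction energy by +3.3 kcal/mol in the median, by +2.5 kcal/mol to +4.2 kcal/mol in eight of ten; this step is among those counted and lies inside that span.

For a further step of this class, add 3.3 kcal/mol to the value at B3LYP-D3(BJ)/def2-SVP, and the result estimates its reaction energy at B3LYP-D3(BJ)/def2-TZVP, give or take 0.9 kcal/mol, as far as that span reaches from the median; it is the shift's spread that the margin measures: how near either level comes to the true value is another matter.

Applied to this step, the rule turns -27.4 kcal/mol into -24.1 kcal/mol (plus 3.3 kcal/mol), against -23.6 kcal/mol at B3LYP-D3(BJ)/def2-TZVP; 0.5 kcal/mol apart, inside the margin.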